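What can be said before any energy is known? Only what the drawing carries, and the drawing comes first. The first molecule is `COC(=O)C[N+:8](=[CH2:2])[O-:5]`. Its C2 is a methylene end, double-bonded to N8, which bears a formal positive charge. N8 also holds O5, with a formal negative charge, and a methylene group linked to a methyl ester group. The second molecule is `C[C:3](C)=[CH2:9]`. Its C3 carries two methyl groups, and its C9 is a methylene end, double-bonded to C3. Each molecule offers two reacting ends, C2 and O5 on one side, C3 and C9 on the other, and the drawing leaves two pairings open.

The first pairing is `COC(=O)C[N+:8](=[CH2:2])[O-:5].C[C:3](C)=[CH2:9]>>COC(=O)C[N:8]1[CH2:2][C:3](C)(C)[CH2:9][O:5]1`. There C2-C3 forms and O5-C9 forms, and the substituted carbon ends up bonded to carbon in `COC(=O)CN1CC(C)(C)CO1`. The second pairing is `COC(=O)C[N+:8](=[CH2:2])[O-:5].C[C:3](C)=[CH2:9]>>COC(=O)C[N:8]1[CH2:2][CH2:9][C:3](C)(C)[O:5]1`. There C2-C9 forms and O5-C3 forms, and the substituted carbon ends up bonded to oxygen in `COC(=O)C[N:8]1[CH2:2][CH2:9][C:3](C)(C)[O:5]1`. On both paths C2-N8 drops to a single bond, and the alkene bond between C3 and C9 drops to a single bond as well. In each product, N8, O5 and three carbons make up a ring of five atoms.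

Three things have to be known, and none of them stands in a drawing. How far have the new bonds come at each transition state? How high is each barrier? How do the two paths compare once both barriers stand side by side?

Take the path with the substituted carbon at carbon. What does its saddle point look like? The optimised structure has C2-C3 at 2.15 Å and O5-C9 at 2.15 Å at the transition state of the substituted carbon at carbon path. A distance alone leaves open how far a bond has come, and a second measure is wanted. Here, by bond order is meant the Wiberg bond order in the IAO basis, at B3LYP-D3(BJ)/def2-SVP. The two forming bonds have made 39% of their change in bond order on average at the transition state of the substituted carbon at carbon path, and alongside it the calculation reports a synchronicity of 0.94 at the transition state of the substituted carbon at carbon path.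

What barrier goes with this structure? Energies need a convention before they mean anything: unless something else is named, an energy here is an electronic energy at ωB97M-V/def2-TZVP on geometries from B3LYP-D3(BJ)/def2-SVP in the gas phase and a barrier is counted from the separated molecules. The first figure to hand names its own level: this path has a 10.6 kcal/mol barrier in electronic energy above the separated molecules at B3LYP-D3(BJ)/def2-SVP in the gas phase on the substituted carbon at carbon path.

The questions now go to the path with the substituted carbon at oxygen. Its saddle point has C2-C9 at 2.17 Å and O5-C3 at 2.22 Å at the transition state of the substituted carbon at oxygen path. The two forming bonds have made 34% of their change in bond order on average, with a synchronicity of 0.86 at the transition state of the substituted carbon at oxygen path beside it. This path has a 5.6 kcal/mol barrier in electronic energy above the separated molecules at B3LYP-D3(BJ)/def2-SVP in the gas phase on the substituted carbon at oxygen path.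

A sceptic also wants the comparison in the energies of the convention. What is the gap there? From the substituted carbon at carbon path to the substituted carbon at oxygen path the barrier in electronic energy above the separated molecules at ωB97M-V/def2-TZVP//B3LYP-D3(BJ)/def2-SVP in the gas phase goes down by 4.3 kcal/mol, from 16.4 kcal/mol to 12.1 kcal/mol. Where does the verdict stand? The substituted carbon at oxygen path is favoured over the substituted carbon at carbon path, of the paths computed.

What separates the two transition states? Do they differ in how far their new bonds have come? The mean share of their change in bond order that the two forming bonds have made at the transition state of the substituted carbon at carbon path, 39%, and that at the transition state of the substituted carbon at oxygen path, 34%, are about the same. And their place on the path? The transition state is early in both paths. What of the two products? The reaction energy in electronic energy between the separate, relaxed molecules of the two sides at ωB97M-V/def2-TZVP//B3LYP-D3(BJ)/def2-SVP in the gas phase on the substituted carbon at carbon path, -35.3 kcal/mol, is higher than that on the substituted carbon at oxygen path, -40.2 kcal/mol. One question remains: how evenly do the two new bonds move on each path? The synchronicity at the transition state of the substituted carbon at oxygen path, 0.86, is smaller than that at the transition state of the substituted carbon at carbon path, 0.94.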